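`C[C:7](C)=[CH:3][C:6](N)=[CH2:4]`

One bond has to be made in this step: C7-C4 forms, and it joins the two ends of the four-carbon chain of `C[C:7](C)=[CH:3][C:6](N)=[CH2:4]`. C7 is the end that carries the two methyl groups, C4 is the methylene end, and between them lie C3, which bears a hydrogen, and C6, which bears the amino group. As drawn, C6-C4 drops to a single bond, C7-C3 drops to a single bond, and C6-C3 rises to a double bond. No atom leaves and none arrives, so the product `C[C:7]1(C)[CH2:4][C:6](N)=[CH:3]1` is an isomer of the reactant. In it the amino group still stands on C6, now at the remaining double bond, and the two methyl groups stand on a carbon with four single bonds. The whole change is written as `C[C:7](C)=[CH:3][C:6](N)=[CH2:4]>>C[C:7]1(C)[CH2:4][C:6](N)=[CH:3]1`. At the saddle point the reacting atoms C7, C3, C6 and C4 form a ring of four atoms.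

The saddle point and the minima on both sides of it were optimised at B3LYP-D3(BJ)/def2-SVP in the gas phase. Every other level enters as a single point on those structures. Two questions are open. How high is the climb from the open chain to the saddle point? How much does that number move when the level of theory is changed while the structures stay as they are?

A convention is needed for the energies: energies are given in electronic energy at B3LYP-D3(BJ)/def2-SVP in the gas phase, unless something else is named, and a barrier is counted from the minimum at the reactant end of the path. For the climb at the level of the optimisation, the calculation gives a barrier of 44.1 kcal/mol in electronic energy above the minimum at the reactant end of the path at B3LYP-D3(BJ)/def2-SVP in the gas phase. With the same functional but with its dispersion term left out, the calculation gives a barrier of 44.7 kcal/mol in electronic energy above the minimum at the reactant end of the path at B3LYP/def2-SVP//B3LYP-D3(BJ)/def2-SVP in the gas phase. The next functional, with the next basis set, yields a barrier of 46.7 kcal/mol in electronic energy above the minimum at the reactant end of the path at M06-2X/def2-TZVP//B3LYP-D3(BJ)/def2-SVP in the gas phase. The third functional yields a barrier of 45.3 kcal/mol in electronic energy above the minimum at the reactant end of the path at ωB97M-V/def2-TZVP//B3LYP-D3(BJ)/def2-SVP in the gas phase.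

What is the energy of the ring relative to the open chain? For the level of the optimisation the calculation gives a reaction energy of 7.8 kcal/mol in electronic energy between the minima at the two ends of the path at B3LYP-D3(BJ)/def2-SVP in the gas phase. Dropping the dispersion term leaves a reaction energy of 7.9 kcal/mol in electronic energy between the minima at the two ends of the path at B3LYP/def2-SVP//B3LYP-D3(BJ)/def2-SVP in the gas phase. The two other levels give a reaction energy of 7.4 kcal/mol in electronic energy between the minima at the two ends of the path at M06-2X/def2-TZVP//B3LYP-D3(BJ)/def2-SVP in the gas phase and a reaction energy of 5.8 kcal/mol in electronic energy between the minima at the two ends of the path at ωB97M-V/def2-TZVP//B3LYP-D3(BJ)/def2-SVP in the gas phase.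

The shifts of the climb against the level of the optimisation come in the same order of levels. According to the calculation, at B3LYP-D3(BJ)/def2-SVP, in electronic energy, the D3(BJ) dispersion term moves the barrier, counted from the minimum at the reactant end of the path, by 0.7 kcal/mol, which counts as about the same. For the second functional, going from B3LYP-D3(BJ)/def2-SVP to M06-2X/def2-TZVP//B3LYP-D3(BJ)/def2-SVP, in electronic energy in the gas phase, raises the barrier, counted from the minimum at the reactant end of the path, by 2.7 kcal/mol. For the third functional, going from B3LYP-D3(BJ)/def2-SVP to ωB97M-V/def2-TZVP//B3LYP-D3(BJ)/def2-SVP, in electronic energy in the gas phase, raises the barrier, counted from the minimum at the reactant end of the path, by 1.2 kcal/mol.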